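Question: for `O=[c:2]1[o:9][c:4](-c2ccc(-c3ccoc3)cc2)[n:5][s:8]1>>O=[C:2]=[O:9].c1cc(-c2ccc([C:4]#[N+:5][S-:8])cc2)co1`, which bonds change, and how high is the barrier of the step?

The reactant is a ring of five atoms, in the order C2, O9, C4, N5, S8 and back to C2. C4 bears a six-carbon aryl ring, and para to C4 that aryl ring carries a furan ring, joined through a furan carbon that is not bonded to the furan oxygen. C4 is joined to N5 by a double bond as drawn and to O9 by a single bond. C2 bears a carbonyl oxygen and is joined by single bonds to O9 and S8, so this carbon sits between oxygen and sulfur. S8 and N5 bear no substituent outside the ring.

On the right of the equation stand two molecules. One is carbon dioxide, and its three atoms are C2, O9 and the carbonyl oxygen of the reactant. The other keeps the whole aryl unit on C4 and ends in the chain C4, N5, S8, with a formal positive charge on N5 and a formal negative charge on S8. The reactant as drawn carries no formal charges.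

Setting the two sides against each other, two bonds of the ring must break: C4-O9 and S8-C2. C2-O9 rises to a double bond, and C4-N5 rises to a triple bond. The nitrogen-sulfur bond is drawn single on both sides, and the carbonyl oxygen stays on C2. No bond of the six-carbon ring or the furan ring changes as drawn, and no new bond joins atoms that stand apart in the reactant. The drawn change is the loss of carbon dioxide from the ring, leaving the aryl chain behind.

Energies are electronic, at B3LYP-D3(BJ)/def2-SVP; the barrier is counted from the minimum at the reactant end of the path; each number in a solvent rests on single points at the gas-phase geometries and is set against the gas phase; 0.5 kcal/mol or less counts as about the same. For this loss of carbon dioxide, the calculation finds a barrier of 33.6 kcal/mol in the gas phase. For acetonitrile, the conductor-like model lowers the barrier by 1.4 kcal/mol; SMD lowers it by 1.7 kcal/mol. For toluene, the conductor-like model lowers the barrier by 0.7 kcal/mol; SMD lowers it by 1.0 kcal/mol. In the conductor-like model the barrier comes out 0.7 kcal/mol lower in acetonitrile than in toluene. Charges are IAO charges. The labelled atoms are C2, O9, C4, N5 and S8 of the ring as drawn: C4-O9 and S8-C2 break, C4-N5 rises to a triple bond and C2-O9 rises to a double bond. Signs aside, the labelled atoms bear 0.19 e less charge at the transition state than at the reactant end of the path. Take 100 steps computed alike whose labelled atoms bear over 0.10 e less charge, signs aside, at the transition state: acetonitrile in the conductor-like model lowers the barrier in 31 of them, leaves it about the same in 35 and raises it in 34; this step is among the 31 with the lower barrier; in SMD acetonitrile lowers this step's barrier. B3LYP-D3(BJ)/def2-SVP puts this step's gas-phase barrier too low: on the same geometries ωB97M-V/def2-TZVP gives 41.2 kcal/mol.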